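In `O=c1o[cH:7][cH:9][c:8](-c2ccccc2)[cH:6]1.OC[C:1]#[CH:2]>>O=C1O[C@H:7]2[CH:9]=[C:8](c3ccccc3)[C@@H:6]1[C:1](CO)=[CH:2]2`, two bonds have to be made, C6-C1 and C7-C2, and none has to be broken. As drawn, from left to right, this step is a Diels-Alder reaction of a 2-pyrone with an alkyne. The six-membered ring of `O=c1[cH:6][c:8](-c2ccccc2)[cH:9][cH:7]o1` holds a carbonyl carbon, a ring oxygen and the four carbons C6, C8, C9 and C7. C6 carries a hydrogen and is bonded to the carbonyl carbon and to C8. C7 carries a hydrogen and is bonded to the ring oxygen and to C9. The phenyl group stands on C8, and C9 carries a hydrogen. The alkyne `[CH:2]#[C:1]CO` is propargyl alcohol: its internal carbon C1 bears the hydroxymethyl group, and its terminal carbon C2 bears a hydrogen. The new bond C6-C1 joins the ring carbon beside the carbonyl carbon to the alkyne carbon with the hydroxymethyl group. The new bond C7-C2 joins the ring carbon beside the oxygen to the terminal alkyne carbon. C8-C9 rises to a double bond, while C6-C8 and C9-C7 each drop to a single bond. C1-C2 is a triple bond in the alkyne and a double bond in the product. The product `O=C1O[C@@H:7]2[CH:2]=[C:1](CO)[C@H:6]1[C:8](c1ccccc1)=[CH:9]2` is a bicyclic lactone with C6 and C7 as its bridgeheads, both stereocentres as drawn. Three bridges link them: the carbonyl carbon with the ring oxygen, C8 with C9, and C1 with C2. No structure was relaxed in a solvent model: each such model acts on the gas-phase geometries as they are; every barrier here is an electronic energy at B3LYP-D3(BJ)/def2-SVP; barriers are heights above the separated molecules. In the gas phase this step's barrier is 16.9 kcal/mol; in a conductor-like polarizable continuum model of acetonitrile it is 17.9 kcal/mol: a change of +1.0 kcal/mol. With 389 steps of this class counted, the shift of the barrier has +1.3 kcal/mol as its median and +0.4 kcal/mol to +2.2 kcal/mol as the span of eight in ten; this step is one of the counted; it lies within that span. With a further step of the class in view, the barrier in the gas phase plus 1.3 kcal/mol serves as the estimate of the one in the conductor-like model of acetonitrile, in most cases within 0.9 kcal/mol, the farthest that the span runs from its median; the margin is as wide as the shift scatters in the class and says nothing of a model's accuracy; more than half of the median shift is margin here (0.9 kcal/mol of 1.3 kcal/mol): the direction carries to a further step, the size much less so. Worked through for this step, 16.9 kcal/mol plus 1.3 kcal/mol equals 18.2 kcal/mol, while the conductor-like model of acetonitrile gives 17.9 kcal/mol, and that leaves 0.3 kcal/mol, inside the margin; without the 1.3 kcal/mol of the rule the gap is 1.0 kcal/mol.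

How often such an estimate holds was counted on some computed cases of the class; for further cases it may hold less often.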